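Your question was what it takes for the two ring systems to turn past each other in this molecule: `CC[CH2:7][c:10]1ccc[cH:1][c:3]1-[c:6]1[c:5]2[cH:2]c(C(=O)NC[C@@H](N)C(=O)O)[nH]c2cc[cH:8]1`. The coordinates and energies were produced by a neural network potential named OrbMol v2. Start at the amino acid end of the drawing. A carboxylic acid sits on a carbon that carries a free amine, and the neighbouring methylene leads to an amide nitrogen. The amide carbonyl is attached to the five-membered ring of an indole, on the carbon beside the ring nitrogen. Walk on through that ring, past the carbon that holds H2, to the fusion carbon C5, then step to C6 in the six-membered ring. From C6 a single bond runs to C3 of a benzene ring, and that ring carries a propyl chain as its only other substituent. The bond C3-C6 is the moving part, and the acid and amine tail rides along on the far side of the indole. The step is the passage of two joined aromatic rings through a common plane. Next to the axis, C5 belongs to a fused ring, C8 bears a hydrogen, C10 bears a methylene carbon and C1 bears a hydrogen. Start and end are drawn alike, and only the turn separates them.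

Which atoms meet as the rings pass each other? How far apart do those hydrogens stay? Does the bond itself stretch on the way? What does the passage cost, and do the two ends differ in energy?

In the flat form C10 lines up with C8, and C1 with C5. At the start the twist of one ring against the other is about 70°, at the saddle point 0°, at the end about 70°. At the transition state the torsion angle C10-C3-C6-C5 comes to 180°. On the edge where C10 faces C8, the closest contact at the transition state is H7···H8 at 1.75 Å. Where C1 passes C5, the nearest approach is H1···H2 at 1.67 Å. The potential approximates ωB97M-V in def2-TZVPD. Now look at the bond and the angle beside it. C3-C6 is 1.49 Å at the start, 1.51 Å at the transition state and 1.49 Å at the end. The angle C3-C6-C5 reads 125° at the saddle point, against 121° at the start and 120° at the end. Barriers count from the starting minimum, in gas-phase electronic energy. The turn has to climb a 16.3 kcal/mol barrier. The path was traced from a single starting conformer. The end minus the start is 0.1 kcal/mol, too little to call one the lower. The passage with C10 facing C5 was not computed.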